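`O=c1o[cH:9][cH:3][cH:2][cH:6]1.N#C/[CH:4]=[CH:7]/Cl>>N#C[C@H:4]1[C@@H:6]2C(=O)O[C@@H:9]([CH:3]=[CH:2]2)[C@@H:7]1Cl`

`O=c1o[cH:9][cH:3][cH:2][cH:6]1.CO/[CH:7]=[CH:4]/C#N>>CO[C@@H:7]1[C@@H:9]2OC(=O)[C@@H:6]([CH:2]=[CH:3]2)[C@H:4]1C#N`

One class holds both reactions shown: taken from left to right as drawn, either one is a Diels-Alder reaction of a 2-pyrone with an alkene.

Same in both the chloro member and the methoxy member: the left-hand side holds two molecules, the pyrone and an alkene whose C4 carries a cyano group. In the pyrone, C6 sits next to the carbonyl carbon and C9 next to the ring oxygen, with C2 and C3 between them. The right-hand side is one bicyclic molecule. Two bonds form, C6-C4 and C9-C7, and none breaks. C4-C7 drops to a single bond. In the old pyrone ring, C6-C2 and C3-C9 drop to single bonds, and C2-C3 rises to a double bond. The carbonyl carbon and the ring oxygen now form a bridge between C6 and C9. Note for later: the one changed group stands on C7, a chlorine atom in the chloro member and a methoxy group, bound through its oxygen, in the methoxy member. On the left-hand side, C7 is an alkene carbon double-bonded to C4, with the group directly on it. On the right-hand side, the group is still directly on C7, now a ring carbon bonded to both C4 and C9. C7 is itself one of the atoms whose bonds change.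

Either member's reaction energy is a difference between the separate, relaxed molecules of the two sides: right-hand side less left-hand side; the four numbers rest on the structures optimised at B3LYP-D3(BJ)/def2-SVP, on which the harmonic frequencies are computed at the same level; two reaction energies within 1.0 kcal/mol of each other are too close to call; otherwise the more negative one is named as the lower; what is compared throughout is the reaction energy at B3LYP-D3(BJ)/def2-SVP in the gas phase; each free energy is that of ideal gases at 1 atm and 298.15 K; a product that is one molecule has less free motion than the two reactants had, and only the free energy counts that loss of entropy.

The chloro member's reaction energy in electronic energy amounts to -21.8 kcal/mol, the methoxy member's to -14.6 kcal/mol, so that the chloro member lies 7.2 kcal/mol lower.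

In free energy the reaction energy of the chloro member is -3.6 kcal/mol and that of the methoxy member 2.8 kcal/mol; the two differ by 6.4 kcal/mol, with the chloro member the lower.

The difference, the methoxy member's reaction energy less the chloro member's, is itself a reaction energy: that of a formal exchange, the methoxy member's reaction run forwards and the chloro member's run backwards.

The chloro member's reaction energy shifts by +18.2 kcal/mol between electronic energy and free energy; the methoxy member's shifts by +17.4 kcal/mol; that takes the difference from +7.2 kcal/mol to +6.4 kcal/mol: a change of 0.8 kcal/mol.

The count for this class covers 168 pairs built from 123 reactions: by size, reaction energies shift by 18.7 kcal/mol in the median and differences change by 0.3 kcal/mol; eight in ten differences change by no more than 0.7 kcal/mol; of 118 pairs with a lower member in electronic energy, that member is still the lower in free energy in 105, the other one in none, and the call is too close in 13; the pairs counted for the class include this pair.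

If a further pair from the class is to be judged, take the difference in free energy to be its value in electronic energy: within 0.7 kcal/mol of that value eight times out of ten; of the 118 ranked pairs the ranking survives in 105; for a single reaction energy the median shift is 18.7 kcal/mol: at least twice a difference's 0.3 kcal/mol; the counts compare one setting with the other and give no verdict on the harmonic treatment.

The rule, applied to this pair, misses by 0.8 kcal/mol, outside the 0.7 kcal/mol allowed; in electronic energy as in free energy, the lower reaction energy belongs to the chloro member.

How often such an estimate holds was counted on some computed cases of the class; for further cases it may hold less often.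

B3LYP-D3(BJ)/def2-SVP puts the electronic reaction energies too high: on the same geometries ωB97M-V/def2-TZVP gives -27.8 kcal/mol for the chloro member and -21.7 kcal/mol for the methoxy member. In free energy that makes -4.3 kcal/mol for the methoxy member, which is downhill, not uphill.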